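`COc1ccccc1[C:3]1=[C:4](Cl)[CH2:5][O:1][C:6](=O)[CH2:7]1`

A: The ring here has six atoms: C3, C4, C5, O1, C6 and C7. C3 carries a methoxyphenyl group and C4 a chlorine, with a double bond between them. C5 is a methylene bonded to the ring oxygen O1, and C7 is a methylene bonded to C3 and to the carbonyl carbon C6.

B: And the reaction as drawn?

A: It is drawn as `COc1ccccc1[C:3]1=[C:4](Cl)[CH2:5][O:1][C:6](=O)[CH2:7]1>>COc1ccccc1[C:3]([C:4](Cl)=[CH2:5])=[CH2:7].O=[C:6]=[O:1]`. The step drawn here, read from left to right, is a retro-hetero-Diels-Alder loss of carbon dioxide from a 3,6-dihydro-2-pyranone to a diene.

B: Which bonds have to change?

A: C7-C6 breaks and C5-O1 breaks. C7-C3, C4-C5 and O1-C6 each rise to a double bond, and C3-C4 drops to a single bond. O1 and C6 leave as carbon dioxide.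

B: What would one expect from these structures alone?

A: The forecaster reasoned that C5-O1 would stretch ahead of C7-C6. The forecaster argued that positive character at C5 would spread through the allylic system toward C3 and its aryl group. C7-C6 would be an ordinary carbon-carbon bond with no comparable help.

B: One passage, or a stop on the way?

A: The forecaster expected a single stage because a carboxylate and allyl pair would collapse to carbon dioxide with no stable minimum. The forecaster also expected the transition state around the middle of the path.

B: And the height of the barrier?

A: The forecaster judged that the chlorine on C4 would slightly disfavour cation-like character. The aryl group on C3 should favour it. The forecaster expected a barrier in the usual range for thermal loss of carbon dioxide.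

B: Then on to the calculation. On what terms do we read it?

A: Energies are given in electronic energy at B3LYP-D3(BJ)/def2-SVP in the gas phase, unless something else is named, and a barrier is counted from the minimum at the reactant end of the path. Bond orders are Wiberg bond orders in the IAO basis.

B: Which bonds do we watch along the path?

A: Watch C7-C6 and C5-O1: at 24% of the stretch of the path in which the bonds change the electronic energy at B3LYP-D3(BJ)/def2-SVP in the gas phase is 28.6 kcal/mol above the minimum at the reactant end of the path, with C7-C6 at 1.56 Å (bond order 0.90), C5-O1 at 1.90 Å (0.66).

B: Where does the transition state lie?

A: The transition state comes at 53% of the stretch of the path in which the bonds change. The blind forecast that the transition state would be central holds: judged by how far the bond changes have come, the transition state is central.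

B: How high is that saddle point?

A: The calculation gives a 39.5 kcal/mol barrier in electronic energy above the minimum at the reactant end of the path at B3LYP-D3(BJ)/def2-SVP in the gas phase. Next to it stands a 46.9 kcal/mol barrier in electronic energy above the minimum at the reactant end of the path at ωB97M-V/def2-TZVP//B3LYP-D3(BJ)/def2-SVP in the gas phase. The blind forecast of 36.0 kcal/mol for the barrier in electronic energy above the minimum at the reactant end of the path at B3LYP-D3(BJ)/def2-SVP in the gas phase lies 3.5 kcal/mol under the calculated value.

B: And the shape of the path?

A: The blind forecast that the path would run in one stage holds: the path runs in one stage.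

B: Do C7-C6 and C5-O1 change together or one after the other?

A: The forecast that C5-O1 would change before C7-C6 along the path holds: along the path C7-C6 lags behind C5-O1. Bond by bond, C5-O1 is half changed at 39% of the stretch of the path in which the bonds change, and C7-C6 is half changed at 64% of that stretch.

B: Where do C7-C6 and C5-O1 stand at the last point we have?

A: Once more those two bonds: at 97% of the stretch of the path in which the bonds change the electronic energy at B3LYP-D3(BJ)/def2-SVP in the gas phase is 20.2 kcal/mol above the minimum at the reactant end of the path, with C7-C6 at 2.32 Å (bond order 0.09), C5-O1 at 2.54 Å (0.02). At 97% of that stretch the path is not yet at its end: the energy there lies 20.7 kcal/mol above the minimum at the product end of the path. The whole step has a reaction energy of -0.5 kcal/mol in electronic energy between the minima at the two ends of the path at B3LYP-D3(BJ)/def2-SVP in the gas phase.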